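Two substituents stand on the ring of the reactant in `C[C:10]1=[CH:2][CH2:7][CH:1]=[C:6](c2cc(F)cc(F)c2)[CH2:4]1>>C[c:10]1[cH:2][cH:7][cH:1][c:6](-c2cc(F)cc(F)c2)[cH:4]1.[H][H]`: a methyl group on C10 and a phenyl ring with two fluorine atoms on C6, and C4 lies between these two substituted carbons. The step drawn here, read from left to right, is a loss of dihydrogen from a cyclohexa-1,4-diene to an arene. The reactant has a six-membered carbon ring with two double bonds, C2-C10 and C6-C1, and two methylene carbons, C4 and C7, across the ring from each other. C7 is bonded to C2 and C1, and each of these carries one hydrogen and no substituent. C4 is bonded to C6 and C10, so the methyl group and the fluorinated ring flank C4, and neither stands on a carbon bonded to C7. The fluorinated ring carries its two fluorine atoms meta to its link with C6. Each methylene carbon carries two hydrogens, and the reaction takes one from each: H7 from C7 and H4 from C4. The H7-C7 bond breaks, the C4-H4 bond breaks, and the new bond H7-H4 forms between hydrogens that are drawn on separate carbons. Four ring bonds drawn as single in the reactant, C7-C2, C7-C1, C10-C4 and C4-C6, gain double-bond character, and the two drawn double bonds, C2-C10 and C6-C1, lose double-bond character. The bonds that join the methyl group and the fluorinated ring to the six-membered ring are single on both sides of the arrow. New in the product is an arene ring in place of the diene ring, with one hydrogen left on C7 and one on C4 and with the methyl group and the fluorinated ring meta to each other; dihydrogen stands beside it as a separate molecule. The drawn structures name these changes and leave open the sequence in which they occur. Counted from the reactant at its lowest located minimum; in this class one molecule passes through the saddle point; all at B3LYP-D3(BJ)/def2-SVP in the gas phase, the geometries and harmonic frequencies too. The energy that vibrations keep at absolute zero, the zero-point energy, differs between starting point and saddle point: that difference is added. This reaction's barrier: 46.5 kcal/mol in electronic energy, 41.8 kcal/mol with zero-point energy; the correction is -4.7 kcal/mol. 74 reactions of the class are counted: their median correction is -4.6 kcal/mol, and four of five run from -5.0 kcal/mol to -4.4 kcal/mol. Taking 4.6 kcal/mol off the electronic barrier of each of these reactions gave the one with zero-point energy to within 0.4 kcal/mol in at least four cases in five: the margin to keep. What the median correction gives here, 41.9 kcal/mol, misses the computed 41.8 kcal/mol by 0.1 kcal/mol: inside the margin.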